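`Cl/[CH:7]=[CH:8]/[CH:9]=[CH2:4].COC(=O)[C:5](Br)=[CH2:2]`

Notes to self on what "the barrier" of this cycloaddition means. Bonds to be made: C4-C2 forms and C7-C5 forms. No bond is marked as breaking. Inside the diene, C4-C9 drops to a single bond, C8-C7 drops to a single bond, and C9-C8 rises to a double bond. In the other partner, C2-C5 drops to a single bond.

The diene is `Cl/[CH:7]=[CH:8]/[CH:9]=[CH2:4]`, with chlorine on C7. The alkene is `COC(=O)[C:5](Br)=[CH2:2]`, with bromine and the ester group both on C5. The product is `COC(=O)[C@:5]1(Br)[C@@H:7](Cl)[CH:8]=[CH:9][CH2:4][CH2:2]1`, a cyclohexene with the two halogen-bearing carbons next to each other. At the transition state the reacting atoms form a ring of six atoms; the shape is exo, with the diene s-cis.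

Questions to keep open. How high is the barrier? From where is it counted? How does the number move when the same geometries are evaluated with other functionals, or in a solvent model?

Convention before any energy: the level is ωB97M-V/def2-TZVP//B3LYP-D3(BJ)/def2-SVP in the gas phase and the energies are given in electronic energy, unless something else is named; a barrier is counted from the separated molecules. With that settled, the saddle point has a barrier in electronic energy above the separated molecules at ωB97M-V/def2-TZVP//B3LYP-D3(BJ)/def2-SVP in the gas phase that comes to 15.9 kcal/mol.

Now the starting point of the count. Two molecules come in here, and what they make on meeting is a second place to count from. Counting from there, the calculation finds a barrier in electronic energy above the complex of the two partners at ωB97M-V/def2-TZVP//B3LYP-D3(BJ)/def2-SVP in the gas phase that comes to 19.3 kcal/mol. How far apart do the two zeros lie at the geometry's own level? Here, counted from the complex of the two partners the barrier in electronic energy at B3LYP-D3(BJ)/def2-SVP in the gas phase is 5.8 kcal/mol higher than counted from the separated molecules. One caution: in a basis of this size each partner borrows the other's basis functions once the two are close, which lowers the complex and the transition state by a few kcal/mol against the separated molecules (basis-set superposition).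

Next, the level of theory, always with the same structures. Side by side: on the geometries optimised at B3LYP-D3(BJ)/def2-SVP, the saddle point's and those of the minima on both sides, the barrier in electronic energy above the separated molecules in the gas phase comes to 7.8 kcal/mol at B3LYP-D3(BJ)/def2-SVP, 20.5 kcal/mol at B3LYP/6-31G(d), 14.8 kcal/mol at M06-2X/def2-TZVP, 6.2 kcal/mol at PBE0-D3(BJ)/def2-SVP and 15.9 kcal/mol at ωB97M-V/def2-TZVP. The shifts against the geometry's own level come one by one. In electronic energy in the gas phase, the change from B3LYP-D3(BJ)/def2-SVP to B3LYP/6-31G(d)//B3LYP-D3(BJ)/def2-SVP raises the barrier, counted from the separated molecules, by 12.8 kcal/mol. In electronic energy in the gas phase, the change from B3LYP-D3(BJ)/def2-SVP to M06-2X/def2-TZVP//B3LYP-D3(BJ)/def2-SVP raises the barrier, counted from the separated molecules, by 7.1 kcal/mol. In electronic energy in the gas phase, the change from B3LYP-D3(BJ)/def2-SVP to PBE0-D3(BJ)/def2-SVP//B3LYP-D3(BJ)/def2-SVP lowers the barrier, counted from the separated molecules, by 1.6 kcal/mol.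

The surroundings come at the end of these notes, one entry each. Going from the gas phase to a conductor-like polarizable continuum model of acetonitrile at B3LYP-D3(BJ)/def2-SVP, in electronic energy, moves the barrier, counted from the separated molecules, by 0.3 kcal/mol, which counts as about the same. Going from the gas phase to the SMD (solvation model based on density) continuum model of acetonitrile at B3LYP-D3(BJ)/def2-SVP, in electronic energy, moves the barrier, counted from the separated molecules, by 0.1 kcal/mol, which counts as about the same. Going from the gas phase to a conductor-like polarizable continuum model of toluene at B3LYP-D3(BJ)/def2-SVP, in electronic energy, moves the barrier, counted from the separated molecules, by 0.2 kcal/mol, which counts as about the same. Going from the gas phase to the SMD (solvation model based on density) continuum model of toluene at B3LYP-D3(BJ)/def2-SVP, in electronic energy, moves the barrier, counted from the separated molecules, by 0.2 kcal/mol, which counts as about the same.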